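In `CC(C)C/[N:7]=[CH:4]/[CH:8]=[C:6](C)[CH3:9]>>CC(C)C[NH:7]/[CH:4]=[CH:8]\[C:6](C)=[CH2:9]` the bond to be made is H9-N7 and the bond to be broken is H9-C9. The step drawn here, read from left to right, is a [1,5] sigmatropic shift of hydrogen from a methyl group, cis to the imine carbon and facing the lone pair of nitrogen, to the nitrogen of a 1-azadiene, giving a dienamine.

The reactant is a neutral imine, and the atoms concerned run in a chain of five: N7, C4, C8, C6, C9. At one end of the chain, N7 bears an isobutyl group and a lone pair, and it is double-bonded to C4. As drawn, the isobutyl group and C8 lie trans across C4-N7. C4 bears one hydrogen and is joined by a single bond to C8, which also bears one hydrogen and is double-bonded to C6. C6 bears two methyl groups, and the one labelled C9, at the other end of the chain, carries H9 among its three hydrogens.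

In the same step, C4-N7 drops to a single bond, C8-C4 rises to a double bond, C6-C8 drops to a single bond, and C9-C6 rises to a double bond. In the neutral product, N7 bears the former H9, C9 is a methylene end with two hydrogens, and the new double bond C8-C4 has N7 and C6 cis to each other.

One level throughout, B3LYP-D3(BJ)/def2-SVP, geometries and harmonic frequencies included; 298.15 K, an ideal gas at 1 atm; in this class one molecule passes through the saddle point; each barrier is taken from the reactant at its lowest located minimum. From electronic to Gibbs free energy a barrier adds three changes: zero-point energy, thermal enthalpy, and entropy times minus the temperature. This step shows 25.5 kcal/mol as electronic barrier and 23.7 kcal/mol in free energy, hence a correction of -1.8 kcal/mol. Among 193 steps of this class the correction runs from -2.2 kcal/mol to -1.2 kcal/mol in four cases of five, with -1.8 kcal/mol as its median; the step told here lies inside that range. With 1.8 kcal/mol taken off, the electronic barrier met the barrier in free energy within 0.6 kcal/mol in at least four of five counted steps; the same serves for a further step of the class. For this step the median correction gives 23.7 kcal/mol, the computed barrier 23.7 kcal/mol: a gap of 0.0 kcal/mol, inside the margin.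

How often such an estimate holds was counted on some computed cases of the class; for further cases it may hold less often.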